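The hydrogen member: `[CH:3]#[N+:7][S-:9].[CH2:5]=[O:1]>>[CH:3]1=[N:7][S:9][CH2:5][O:1]1`

The methyl member: `[CH:3]#[N+:7][S-:9].C[CH:5]=[O:1]>>C[C@@H:5]1[S:9][N:7]=[CH:3][O:1]1`

Taken from left to right as drawn, the one reaction is a 1,3-dipolar cycloaddition of a nitrile sulfide to a carbonyl group and so is the other.

The one change: the hydrogen member has a hydrogen atom on C5 where the methyl member has a methyl group. On the left of each reaction stand two molecules. One is the nitrile sulfide, with C3 triply bonded to N7, and S9 on N7; N7 carries the positive formal charge and S9 the negative one. The other is the carbonyl compound, with O1 doubly bonded to C5. On the right stands one five-membered ring, running C3, N7, S9, C5, O1 and back to C3, with no formal charges. Two new bonds form: C3-O1 and S9-C5. What's gone: one of the three bonds of C3-N7, which drops to a double bond, and one of the two bonds of O1-C5, which drops to a single bond. The methyl group stands directly on C5, an atom whose bonds change, on both sides: on the left on the carbonyl carbon, on the right on the ring carbon between O1 and S9.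

Both reaction energies are defined alike: the difference between the separate, relaxed molecules of the two sides, with the left-hand side subtracted; the same structures, those optimised in the gas phase, are used in both media; two reaction energies within 1.0 kcal/mol of each other are too close to call; otherwise the more negative one is named as the lower; only the medium changes; the reaction energies stay electronic and at B3LYP-D3(BJ)/def2-SVP.

In the gas phase the hydrogen member shows a reaction energy of -38.9 kcal/mol, the methyl member one of -35.6 kcal/mol; the hydrogen member's reaction energy is the lower of the two, by 3.3 kcal/mol.

For the reaction energy in a conductor-like polarizable continuum model of toluene the calculation returns -37.1 kcal/mol for the hydrogen member and -33.5 kcal/mol for the methyl member: a difference of 3.6 kcal/mol, and the hydrogen member lies lower.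

On paper, the methyl member's reaction forwards and the hydrogen member's backwards add up to an exchange, whose energy is the methyl member's reaction energy less the hydrogen member's.

Putting the conductor-like model of toluene in place of the gas phase shifts the hydrogen member's reaction energy by +1.8 kcal/mol and the methyl member's by +2.1 kcal/mol: the difference goes from +3.3 kcal/mol to +3.6 kcal/mol, a change of 0.3 kcal/mol.

From 36 reactions of this class 38 pairs were formed and counted: the median shift of a reaction energy is 2.4 kcal/mol in size, the median change of a difference 0.9 kcal/mol; eight in ten differences change by 1.4 kcal/mol or less; of 31 pairs with a lower member in the gas phase, that member is still the lower in the conductor-like model of toluene in 29, the other one in none, and the call is too close in 2; that count includes this pair.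

Looking ahead to the next pair of this class, no correction is applied: the difference in the gas phase is taken over in the conductor-like model of toluene, and eight times out of ten that misses by 1.4 kcal/mol or less; in 29 of the 31 ranked pairs the lower member stays the same; one reaction energy alone shifts by 2.4 kcal/mol in the median, at least double the 0.9 kcal/mol of a difference; the accuracy of the continuum model is not what these counts test.

Carried over unchanged, this pair's difference would be off by 0.3 kcal/mol, within the 1.4 kcal/mol allowed; and the hydrogen member keeps the lower reaction energy from the gas phase to the conductor-like model of toluene.

How often such an estimate holds was counted on some computed cases of the class; for further cases it may hold less often.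

On the same geometries the more reliable ωB97M-V/def2-TZVP gives gas-phase reaction energies of -46.2 kcal/mol for the hydrogen member and -42.4 kcal/mol for the methyl member.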